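`C[CH:6](NN[CH:4]=[O:8])[OH:7]`

Two bonds have to be made, C4-H6 and O8-H7, and two have to be broken, C6-H6 and O7-H7. In the reactant `C[CH:6](NN[CH:4]=[O:8])[OH:7]` the carbon C6 carries a methyl group, a nitrogen, the hydrogen H6 and the hydroxyl oxygen O7, which holds H7. At the other end of the nitrogen-nitrogen link stands the formyl carbon C4 with its doubly bonded oxygen O8. In the product `C[C:6](NN[CH2:4][OH:8])=[O:7]` the roles are exchanged. The bond C6-O7 rises to a double bond. The bond C4-O8 drops to a single bond. H6 moves from carbon to carbon and H7 from oxygen to oxygen, both in the same step. At the saddle point the reacting atoms form a ring of six atoms: C6, H6, C4, O8, H7 and O7.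

How high is the barrier of this double hydrogen transfer, and what energy does the exchange of the two oxidation states bring? For the numbers that come next, the level is B3LYP-D3(BJ)/def2-SVP in the gas phase and the energies are given in electronic energy, unless something else is named; a barrier is counted from the minimum at the reactant end of the path. The optimised saddle point and minima yield a barrier of 48.2 kcal/mol in electronic energy above the minimum at the reactant end of the path at B3LYP-D3(BJ)/def2-SVP in the gas phase. Between the two ends of the path the calculation finds a -10.6 kcal/mol reaction energy in electronic energy between the minima at the two ends of the path at B3LYP-D3(BJ)/def2-SVP in the gas phase.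

What do other levels give when the structures are kept as they were optimised? Leaving out the dispersion term gives a barrier of 49.4 kcal/mol in electronic energy above the minimum at the reactant end of the path at B3LYP/def2-SVP//B3LYP-D3(BJ)/def2-SVP in the gas phase, and the reaction energy is then a -10.3 kcal/mol reaction energy in electronic energy between the minima at the two ends of the path at B3LYP/def2-SVP//B3LYP-D3(BJ)/def2-SVP in the gas phase. Said as a shift, at B3LYP-D3(BJ)/def2-SVP, in electronic energy, the D3(BJ) dispersion term lowers the barrier, counted from the minimum at the reactant end of the path, by 1.2 kcal/mol. The next level yields a barrier of 52.8 kcal/mol in electronic energy above the minimum at the reactant end of the path at M06-2X/def2-TZVP//B3LYP-D3(BJ)/def2-SVP in the gas phase, along with a -9.1 kcal/mol reaction energy in electronic energy between the minima at the two ends of the path at M06-2X/def2-TZVP//B3LYP-D3(BJ)/def2-SVP in the gas phase. As for the shift, set against B3LYP-D3(BJ)/def2-SVP, M06-2X/def2-TZVP//B3LYP-D3(BJ)/def2-SVP raises the barrier, counted from the minimum at the reactant end of the path, by 4.5 kcal/mol, both in electronic energy in the gas phase. The remaining level has a barrier of 51.2 kcal/mol in electronic energy above the minimum at the reactant end of the path at ωB97M-V/def2-TZVP//B3LYP-D3(BJ)/def2-SVP in the gas phase, and beside it a -9.0 kcal/mol reaction energy in electronic energy between the minima at the two ends of the path at ωB97M-V/def2-TZVP//B3LYP-D3(BJ)/def2-SVP in the gas phase. Here, set against B3LYP-D3(BJ)/def2-SVP, ωB97M-V/def2-TZVP//B3LYP-D3(BJ)/def2-SVP raises the barrier, counted from the minimum at the reactant end of the path, by 3.0 kcal/mol, both in electronic energy in the gas phase.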